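On seeing the structures, the forecaster thought of a cycloaddition in which a three-atom unit adds across a carbon-carbon double bond. The drawn molecules can be read as follows: partner A is `[O-:7][N+:4]#[C:9]Br`, which bears N4, O7 and C9, and partner B is `C[C:6](C)=[CH:5]C=O`, which bears C5 and C6. In partner A the chain runs from the bromine-bearing C9 through N4 to O7, with a formal positive charge on N4 and a formal negative charge on O7. In partner B, C6 carries two methyl groups and C5 carries one hydrogen and the formyl group.

Which bonds must be made? C9-C6 forms and O7-C5 forms, so a ring closes through C9, N4, O7, C5 and C6. The product `C[C:6]1(C)[C:9](Br)=[N:4][O:7][C@H:5]1C=O` has a quaternary carbon next to the carbon that bears bromine, and the formyl group stands on the carbon joined to oxygen. The triple bond C9-N4 drops to a double bond, and C6-C5 drops to a single bond.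

How high should the climb be? The forecaster reasoned that the formyl group would help the alkene take up electrons from partner A. It thought that the two methyl groups on C6 would offset part of that help. The forecaster expected the approach of C9 to the dimethyl-bearing carbon to be the costly part, and it expected the barrier to lie above that of a plain case for this reason.

How long should the two new bonds be at the saddle point? The forecaster expected both to be long, as it thought proper to a ring closure of this kind. It guessed that the carbon-carbon contact would be the longer of the two, and that the carbon-oxygen contact would be somewhat shorter.

Where on the path should the saddle point lie? The forecaster reasoned that the complex of the two molecules would be close in energy to what precedes it and that the new bonds would have come only a short way. It guessed an early transition state.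

Now the calculation, beginning with geometry. The reacting atoms form a ring of five atoms at the saddle point, with the formyl group in the s-cis arrangement relative to the reacting C6-C5 double bond. The optimised structure has C9-C6 measuring 2.21 Å at the transition state. On this carbon-carbon contact, the forecast of 2.30 Å for C9-C6 is 0.09 Å longer than the calculated value and counts as a hit. At the end of the path the same bond has settled, with C9-C6 measuring 1.52 Å at the product end of the path.

The other contact is the one from oxygen to the formyl-bearing carbon. At the saddle point the calculation finds O7-C5 measuring 2.40 Å at the transition state. The forecast of 2.20 Å for O7-C5 is 0.20 Å shorter than the calculated value. The guess that the carbon-oxygen contact would be the shorter of the two does not hold. In the finished ring it appears as O7-C5 measuring 1.44 Å at the product end of the path.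

How far have the bonds come by then? A word on the measures is needed here: the bond orders are of Wiberg's kind, in the IAO basis and the charges are IAO charges, at B3LYP-D3(BJ)/def2-SVP. By these measures C9-C6 stands at 30% of its change in bond order at the transition state, and O7-C5 stands at 19% of its change in bond order. For the pair, on average the two forming bonds stand at 25% of their change in bond order. The bonds already present in the two partners can be followed too: the saddle point shows C9-N4 with a bond order of 2.04 and C6-C5 with a bond order of 1.50. Concerning the place of the saddle point on the path, the blind forecast that the transition state would be early holds: the transition state is early.

What does it cost to bring the two molecules into this shape? The convention for the energies comes in at this point: unless something else is named, an energy here is an electronic energy at ωB97M-V/def2-TZVP on geometries from B3LYP-D3(BJ)/def2-SVP in the gas phase, and a barrier is counted from the complex of the two partners. Counted from the molecules apart, the 16.0 kcal/mol of electronic energy to distort partner A, the 6.0 kcal/mol of electronic energy to distort partner B and the electronic interaction energy of -15.8 kcal/mol between them add up to the barrier of 6.2 kcal/mol in electronic energy above the separated molecules at B3LYP-D3(BJ)/def2-SVP in the gas phase.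

What lies at the end of the path? The ring closure comes with a -49.3 kcal/mol reaction energy in electronic energy between the minima at the two ends of the path at ωB97M-V/def2-TZVP//B3LYP-D3(BJ)/def2-SVP in the gas phase.

There remains the height of the climb itself. From the complex, the computed path passes over a 15.5 kcal/mol barrier in electronic energy above the complex of the two partners at ωB97M-V/def2-TZVP//B3LYP-D3(BJ)/def2-SVP in the gas phase. Set against that number, the blind forecast of 14.5 kcal/mol for the barrier in electronic energy above the complex of the two partners at ωB97M-V/def2-TZVP//B3LYP-D3(BJ)/def2-SVP in the gas phase lies 1.0 kcal/mol under the calculated value and counts as a hit.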